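`[H]/[N:9]=[CH:2]/[O:6][CH2:1]C(N)=O`

C2 bears one hydrogen, a double bond to N9 and a single bond to O6. N9 carries one hydrogen beside that double bond. O6 links C2 to C1, a methylene carbon, and the other neighbour of C1 is the carbonyl carbon of a primary amide group. The chain is open as drawn, and no atom bears a formal charge. The step as drawn is `[H]/[N:9]=[CH:2]/[O:6][CH2:1]C(N)=O>>NC(=O)[CH2:1][NH:9][CH:2]=[O:6]`.

This step is classed by the bonds that change in it: a carbon-nitrogen bond forms, a carbon-oxygen bond breaks, a carbon-oxygen single bond becomes a double bond and a carbon-nitrogen double bond becomes a single bond; the other members are steps that start from one molecule, taken from two public data sets and computed anew, that share this pattern. For the class it counts which bonds change and which of them share an atom, nothing else in the molecule; no member has more than 9 non-hydrogen atoms.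

Which bonds change, and between which atoms? C1-O6 breaks and C1-N9 forms, with the methylene carbon passing from O6 to N9, the two atoms that flank C2. O6-C2 rises to a double bond and C2-N9 drops to a single bond.

What ring do the reacting atoms make? At the saddle point, C1, O6, C2 and N9 form a ring of four atoms.

What is new in the product? C2 and O6 now make up a formyl group, and N9, bonded to that group and to C1, has become an amide nitrogen bearing one hydrogen. The methylene carbon C1 now bears nitrogen where it bore oxygen.

On geometries from B3LYP-D3(BJ)/def2-SVP throughout: electronic energies in the gas phase, with barriers from the minimum at the reactant end of the path. At B3LYP-D3(BJ)/def2-SVP this step's barrier is 50.4 kcal/mol, at ωB97M-V/def2-TZVP 55.5 kcal/mol: a move by +5.1 kcal/mol. In its class, 50 steps computed alike, the same change comes to +1.5 kcal/mol in the median and to between +0.1 kcal/mol and +4.7 kcal/mol in eight of ten: this step lies over the upper end of that span. Here the allowance outweighs the class's median move, +1.5 kcal/mol; what carries over to a next step computed alike is the barrier at B3LYP-D3(BJ)/def2-SVP plus the class's median, with an allowance of 3.2 kcal/mol, as an estimate of the barrier at ωB97M-V/def2-TZVP: it held in eight of ten or more of these steps. If nothing is added, this step's barrier at B3LYP-D3(BJ)/def2-SVP is 5.1 kcal/mol off the one at ωB97M-V/def2-TZVP; adding the median gives 51.9 kcal/mol and leaves 3.6 kcal/mol: outside the allowance. This step is one of the 50 steps counted.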